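Two bonds have to be made in `CCOC(=O)[C:3]#[N+:7][N-:2]C.COC(=O)[C:9]#[N:8]>>CCOC(=O)[c:3]1[n:7][n:2](C)[c:9](C(=O)OC)[n:8]1`: C3-N8 and N2-C9. Nothing is drawn as breaking. On the left of the board, C3 carries the ethyl ester group and is triple-bonded to N7, N7 is joined to N2, and N2 carries the methyl group. In its partner the methyl ester group stands on C9, and C9 is triple-bonded to N8. On the right we draw a five-membered ring of three nitrogens and two carbons, and C3-N7 and N8-C9 both stand inside it. The step drawn here, read from left to right, is a 1,3-dipolar cycloaddition of a nitrile imine to a cyano group.

The saddle point and the minima on both sides are optimised at B3LYP-D3(BJ)/def2-SVP; every other level we bring in is a single point on those structures. How high is the saddle point above the separated molecules? What is the reaction energy, and how far do these numbers differ from one level to the next? What follows is electronic energy at B3LYP-D3(BJ)/def2-SVP in the gas phase, with each barrier counted from the separated molecules, wherever nothing else is named. The calculation has a barrier of 2.0 kcal/mol in electronic energy above the separated molecules at B3LYP-D3(BJ)/def2-SVP in the gas phase. For the whole step, read from left to right, it gives a reaction energy of -90.2 kcal/mol in electronic energy between the separate, relaxed molecules of the two sides at B3LYP-D3(BJ)/def2-SVP in the gas phase.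

Now we take M06-2X/6-31G(d). We write a barrier of 5.5 kcal/mol in electronic energy above the separated molecules at M06-2X/6-31G(d)//B3LYP-D3(BJ)/def2-SVP in the gas phase on the board. Beside it goes a reaction energy of -97.5 kcal/mol in electronic energy between the separate, relaxed molecules of the two sides at M06-2X/6-31G(d)//B3LYP-D3(BJ)/def2-SVP in the gas phase. In electronic energy in the gas phase, the change from B3LYP-D3(BJ)/def2-SVP to M06-2X/6-31G(d)//B3LYP-D3(BJ)/def2-SVP raises the barrier, counted from the separated molecules, by 3.5 kcal/mol.

We keep that functional and change the basis set, which brings us to M06-2X/6-311+G(d,p). The board now carries a barrier of 7.2 kcal/mol in electronic energy above the separated molecules at M06-2X/6-311+G(d,p)//B3LYP-D3(BJ)/def2-SVP in the gas phase. For the step as a whole we note a reaction energy of -92.2 kcal/mol in electronic energy between the separate, relaxed molecules of the two sides at M06-2X/6-311+G(d,p)//B3LYP-D3(BJ)/def2-SVP in the gas phase. In electronic energy in the gas phase, the change from B3LYP-D3(BJ)/def2-SVP to M06-2X/6-311+G(d,p)//B3LYP-D3(BJ)/def2-SVP raises the barrier, counted from the separated molecules, by 5.2 kcal/mol.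

Next we try another functional, with ωB97X-D/6-311+G(d,p). Single points on our structures yield a barrier of 7.4 kcal/mol in electronic energy above the separated molecules at ωB97X-D/6-311+G(d,p)//B3LYP-D3(BJ)/def2-SVP in the gas phase. The two sides of the drawn step are separated by a reaction energy of -92.0 kcal/mol in electronic energy between the separate, relaxed molecules of the two sides at ωB97X-D/6-311+G(d,p)//B3LYP-D3(BJ)/def2-SVP in the gas phase. In electronic energy in the gas phase, the change from B3LYP-D3(BJ)/def2-SVP to ωB97X-D/6-311+G(d,p)//B3LYP-D3(BJ)/def2-SVP raises the barrier, counted from the separated molecules, by 5.4 kcal/mol.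

Then we change the basis set once again and arrive at ωB97X-D/def2-TZVP. Here we write down a barrier of 8.9 kcal/mol in electronic energy above the separated molecules at ωB97X-D/def2-TZVP//B3LYP-D3(BJ)/def2-SVP in the gas phase. The step as a whole comes with a reaction energy of -90.5 kcal/mol in electronic energy between the separate, relaxed molecules of the two sides at ωB97X-D/def2-TZVP//B3LYP-D3(BJ)/def2-SVP in the gas phase. In electronic energy in the gas phase, the change from B3LYP-D3(BJ)/def2-SVP to ωB97X-D/def2-TZVP//B3LYP-D3(BJ)/def2-SVP raises the barrier, counted from the separated molecules, by 6.9 kcal/mol.

Last of all, the step as a whole carries a reaction energy of -101.6 kcal/mol in electronic energy between the separate, relaxed molecules of the two sides at PBE0-D3(BJ)/def2-SVP//B3LYP-D3(BJ)/def2-SVP in the gas phase. In electronic energy in the gas phase, the change from B3LYP-D3(BJ)/def2-SVP to PBE0-D3(BJ)/def2-SVP//B3LYP-D3(BJ)/def2-SVP moves the barrier, counted from the separated molecules, by 0.6 kcal/mol: the two values count as about the same. How high is the saddle point from each of two starting points? The calculation has a barrier of 1.4 kcal/mol in electronic energy above the separated molecules at PBE0-D3(BJ)/def2-SVP//B3LYP-D3(BJ)/def2-SVP in the gas phase and a barrier of 10.2 kcal/mol in electronic energy above the complex of the two partners at PBE0-D3(BJ)/def2-SVP//B3LYP-D3(BJ)/def2-SVP in the gas phase. One caution: in a basis of this size each partner borrows the other's basis functions once the two are close, which lowers the complex and the transition state by a few kcal/mol against the separated molecules (basis-set superposition).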